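The carbons of the reacting ring carry their atom labels in this drawing: `N#Cc1ccc([C@H:3]2[CH:11]=[CH:10][CH2:4][CH:6]=[CH:7]2)cc1>>N#Cc1ccc(-[c:3]2[cH:11][cH:10][cH:4][cH:6][cH:7]2)cc1.[H][H]`. As drawn, from left to right, this step is a loss of dihydrogen from a cyclohexa-1,4-diene to an arene. The left side is one molecule, `N#Cc1ccc([CH:3]2[CH:11]=[CH:10][CH2:4][CH:6]=[CH:7]2)cc1`: a six-membered carbon ring with two double bonds and a cyanophenyl group on one of its two saturated carbons. The right side is two molecules: `N#Cc1ccc(-[c:3]2[cH:11][cH:10][cH:4][cH:6][cH:7]2)cc1`, a biphenyl bearing the cyano group, and dihydrogen, `[H][H]`. The one new bond is H3-H4, which forms between two hydrogens that start on different carbons. H3-C3 breaks, and C4-H4 breaks. C3 holds the cyanophenyl group and H3, its one hydrogen. C4 holds H4 and a second hydrogen. On the product side C3 has no hydrogen and C4 has one. Two ring atoms separate C3 from C4 on either way round the ring: C11 and C10 on one, C7 and C6 on the other. C3-C11, C3-C7, C10-C4 and C4-C6, drawn single in the reactant, gain double-bond character. C11-C10 and C6-C7, drawn double in the reactant, are arene ring bonds in the biphenyl. C3 and C4 each change from a saturated carbon to a ring carbon of the arene. The level is B3LYP-D3(BJ)/def2-SVP in the gas phase, for geometries and harmonic frequencies too; the class is one in which one molecule becomes two; each reaction energy is the difference between the separate, relaxed molecules of the two sides: what the product side has, less what the reactant side has; free energies are for ideal gases at 298.15 K, each species at 1 atm. This step's reaction energy: -5.1 kcal/mol in electronic energy, -18.0 kcal/mol in free energy; the correction is -12.9 kcal/mol. The entropy term alone comes to -7.2 kcal/mol: two molecules move and turn freely where one did, and what was vibration is now free motion; the rest of the correction, -5.7 kcal/mol, is zero-point energy and thermal enthalpy. Whatever the class, over 8,144 computed steps in which one molecule becomes two, the largest with 24 non-hydrogen atoms, the corrections have their median at -15.1 kcal/mol; -17.1 kcal/mol to -13.3 kcal/mol holds four in five; without a class to go by, the estimate is the electronic reaction energy less 15.1 kcal/mol, give or take 2.0 kcal/mol. The margin is too narrow for some kinds of splitting, though, which take off about 18 kcal/mol. In this class by itself 117 steps are counted: a median correction of -13.8 kcal/mol, with four in five from -15.3 kcal/mol to -13.3 kcal/mol; the step told here stands over that range. For a further step of the class: take 13.8 kcal/mol off its electronic reaction energy to obtain the one in free energy; margin 1.5 kcal/mol, as far as that range reaches from the median; both margins are on the correction between the two kinds of energy, neither on the level's own error. Here the rule by the count of molecules yields -20.2 kcal/mol and the calculation -18.0 kcal/mol: a gap of 2.2 kcal/mol, outside that rule's margin of 2.0 kcal/mol. By the class's rule the estimate is -5.1 kcal/mol less 13.8 kcal/mol, or -18.9 kcal/mol: a gap of 0.9 kcal/mol to the computed -18.0 kcal/mol, inside that rule's margin of 1.5 kcal/mol; the nearer estimate is the class's; a step beyond the end of the class's range that lies nearer the median can still lie inside the class's margin, which is that range's longer side.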